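`C[C:8]1=[CH:11][CH2:5][CH:6]=[C:2](Cc2ccccc2)[CH2:1]1`

Start with the groups on the ring you see here, a methyl group on C8 and a benzyl group on C2: `C[C:8]1=[CH:11][CH2:5][CH:6]=[C:2](Cc2ccccc2)[CH2:1]1>>C[c:8]1[cH:11][cH:5][cH:6][c:2](Cc2ccccc2)[cH:1]1.[H][H]`. As drawn, from left to right, this step is a loss of dihydrogen from a cyclohexa-1,4-diene to an arene.

Which atoms react? You want C1 and C5, the two methylene carbons of the six-membered ring on the left, each with two hydrogens as drawn. Both substituents stand on ring carbons bonded to C1. And what sits beside C5? Each ring carbon bonded to C5 carries one hydrogen and no substituent.

What is lost from the ring? One hydrogen from each methylene carbon: the H5-C5 bond breaks and the C1-H1 bond breaks. What is new on the right? The H5-H1 bond forms, and those two hydrogens stand as a separate molecule of dihydrogen. Now look at the ring carbons. C5-C11, C5-C6, C8-C1 and C1-C2, drawn single on the left, gain double-bond character. C11-C8 and C2-C6, drawn double on the left, are bonds of the arene ring on the right. C1 and C5 each carry one hydrogen in that product, a benzene ring with its methyl and benzyl groups meta to each other and C1 between them.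

A reaction energy here is the product side's energy less the reactant side's, taken between the separate, relaxed molecules of the two sides; the class is one in which one molecule becomes two; everything here is at B3LYP-D3(BJ)/def2-SVP in the gas phase, the geometries and harmonic frequencies too; each species counts as an ideal gas at 1 atm, 298.15 K. This step's reaction energy is 1.2 kcal/mol in electronic energy and -14.6 kcal/mol in free energy: a correction of -15.8 kcal/mol. -10.0 kcal/mol is the entropy term by itself: splitting one molecule into two trades vibration for translation and rotation; beside the entropy term stands -5.8 kcal/mol of zero-point energy and thermal enthalpy. For the 8,144 computed steps of whatever class in which one molecule becomes two, the largest with 24 non-hydrogen atoms, the corrections have their median at -15.1 kcal/mol; -17.1 kcal/mol to -13.3 kcal/mol holds four in five; for a step whose class is not counted, that gives: electronic reaction energy less 15.1 kcal/mol, margin 2.0 kcal/mol. That margin comes from the steps counted, most of which lose a small molecule, and does not hold for every class: many steps that split a molecule take off about 18 kcal/mol. Narrowed to this class (117 counted steps) the median correction is -13.8 kcal/mol and four in five fall between -15.3 kcal/mol and -13.3 kcal/mol; this step's own correction lies under that range. The finer rule puts the reaction energy in free energy of a further step of the class at its electronic reaction energy less 13.8 kcal/mol, margin 1.5 kcal/mol, that range's farthest reach from its median; what the margin covers is the correction's spread, not the error of a reaction energy. The coarser rule, worked on this step, gives -13.9 kcal/mol where the calculation has -14.6 kcal/mol: 0.7 kcal/mol apart, inside the coarser rule's margin of 2.0 kcal/mol. With the class known, 1.2 kcal/mol less 13.8 kcal/mol comes to -12.6 kcal/mol, which leaves 2.0 kcal/mol to the computed -14.6 kcal/mol, outside the class's margin of 1.5 kcal/mol; on this step the rule by the count of molecules is the closer of the two.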